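`COC(=O)C[N+:4](=[CH2:1])[O-:8].FC(F)(F)[CH:5]=[CH2:7]`

Notes for later, this step only. Two bonds have to be made, C1-C7 and O8-C5. C1-N4 drops to a single bond. C7-C5 drops to a single bond as well. The drawing, left to right: `COC(=O)C[N+:4](=[CH2:1])[O-:8].FC(F)(F)[CH:5]=[CH2:7]>>COC(=O)C[N:4]1[CH2:1][CH2:7][C@H:5](C(F)(F)F)[O:8]1`. The step drawn here, read from left to right, is a 1,3-dipolar cycloaddition of a nitrone to an alkene.

Reading the left side: N4 carries the formal plus charge and O8 the formal minus charge, O8 sits on N4, and C1 is a methylene end joined to N4 by the double bond. The third group on N4 is a methylene bearing the methyl ester. In the alkene, C5 carries the trifluoromethyl group and one hydrogen, and C7 is the methylene end. Now the right side. C1 is joined to C7 and O8 to C5, so a ring closes. Going around it: N4, C1, C7, C5, O8, back to N4, five atoms in all. N4 and O8 are still bonded to each other and carry no formal charge there. The trifluoromethyl group stays on C5, which sits next to O8 in the ring, and the ester arm stays on N4. The transition state of this path is the exo one, with trifluoromethyl as the reference group.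

Ground rules before any numbers: the level is B3LYP-D3(BJ)/def2-SVP in the gas phase, the energies are given in electronic energy and a barrier is counted from the complex of the two partners, unless something else is named. For the bonds, the charges are IAO charges and the bond orders are of Wiberg's kind, in the IAO basis. Along the path the bonds change in one stage.

Where does the transition state lie? 43% of the stretch of the path in which the bonds change lies before the transition state. How far have the two forming bonds come at that transition state? The two forming bonds have made 34% of their change in bond order at the transition state, on average: by that measure (under 40% early, over 60% late) it is early; where it lies on the way, in per cent of the stretch, is another measure. Now the atom pairs C1, C7 and O8, C5: here, 43% into the stretch of the path in which the bonds change, the electronic energy at B3LYP-D3(BJ)/def2-SVP in the gas phase stands at 7.3 kcal/mol above the complex of the two partners; C1-C7 is 2.16 Å long (bond order 0.39), O8-C5 is 2.18 Å long (0.30).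

How high is the barrier? The calculation gives a 7.3 kcal/mol barrier in electronic energy above the complex of the two partners at B3LYP-D3(BJ)/def2-SVP in the gas phase. Right beside it stands a 10.2 kcal/mol barrier in electronic energy above the complex of the two partners at ωB97M-V/def2-TZVP//B3LYP-D3(BJ)/def2-SVP in the gas phase.

Where do C1-C7 and O8-C5 stand toward the close of the stretch? 97% into the stretch of the path in which the bonds change, the electronic energy at B3LYP-D3(BJ)/def2-SVP in the gas phase stands at 22.2 kcal/mol below the complex of the two partners; C1-C7 is 1.57 Å long (bond order 0.96), O8-C5 is 1.61 Å long (0.85). The point at 97% of that stretch is not the path's end: its energy stands 8.9 kcal/mol above the minimum at the product end of the path. The step has a reaction energy of -31.1 kcal/mol in electronic energy between the minima at the two ends of the path at B3LYP-D3(BJ)/def2-SVP in the gas phase.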